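Which bonds are made and broken in the step `C[C:6](=[CH2:9])[CH-:2][N+:8](C1CC1)=[CH2:7]>>C[C:6]1=[CH:2][N:8](C2CC2)[CH2:7][CH2:9]1`, and what does the calculation say of its two sides?

The step drawn here, read from left to right, is a 1,5-electrocyclisation of a C-vinyl azomethine ylide.

One new bond has to be made, C7-C9, and no bond has to be broken outright. The reactant is an open chain, neutral overall, with a formal negative charge on C2, which carries one hydrogen, and a formal positive charge on N8. C7 is the methylene end of the double bond to N8, and C9 is the methylene end of the double bond to C6. As C7-C9 forms, N8-C7 drops to a single bond and C6-C9 drops to a single bond, while C2-C6 rises to a double bond. A methyl group sits on C6 and a cyclopropyl group on N8. The product is a neutral five-membered ring with N8 as its ring nitrogen, and the two formal charges of the reactant are gone.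

Both reaction energies are taken between the reactant and the product, each at its lowest located minimum, the reactant side's energy being taken off the product side's; throughout this class one molecule becomes another; a single level serves throughout, B3LYP-D3(BJ)/def2-SVP in the gas phase, for geometries and harmonic frequencies too. This step has an electronic reaction energy of -41.0 kcal/mol; with zero-point energy it stands at -39.2 kcal/mol: a correction of +1.8 kcal/mol. Every vibration keeps some energy even at absolute zero, its zero-point energy; the number of molecules stays the same, so no free motion is traded for vibration: the correction comes from vibrations that have grown stiffer or softer. Over 14,077 computed steps of every class in which one molecule becomes another (up to 26 non-hydrogen atoms), around a median of 0.0 kcal/mol, four in five of the corrections lie from -0.9 kcal/mol to +1.8 kcal/mol; a step of an unknown class can go by its electronic reaction energy alone, give or take 1.8 kcal/mol. Counting this class alone, 124 steps give a median correction of +2.1 kcal/mol, four in five between +1.8 kcal/mol and +2.5 kcal/mol; this step lies at the lower end of that range. The reaction energy with zero-point energy of a further step of this class is estimated by its electronic reaction energy plus 2.1 kcal/mol, the margin being 0.4 kcal/mol (how far that range reaches from its median); what the margin covers is the correction's spread, not the error of a reaction energy. This step by the coarser rule: -41.0 kcal/mol unchanged, against -39.2 kcal/mol from the calculation, a gap of 1.8 kcal/mol, inside that rule's margin of 1.8 kcal/mol. By the class's median, -41.0 kcal/mol plus 2.1 kcal/mol, the estimate for this step is -38.9 kcal/mol: a gap of 0.3 kcal/mol to the computed -39.2 kcal/mol, inside the class's margin of 0.4 kcal/mol; the nearer estimate is the class's.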